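`C/[C:6](N)=[C:8](\C)C[C:3](N)=[O:7]`

How does this open-chain molecule close up into two small rings, and how high is the barrier it has to cross?

Let us begin with what the drawing itself tells us, before any energy comes in. C6 carries a methyl group and an amino group, and a double bond joins it to C8. C8 carries a second methyl group and a methylene group. That methylene group leads on to C3, which carries an amino group of its own and a double bond to O7. So a single methylene carbon links the carbon-carbon double bond to the carbon-oxygen double bond. The reaction as drawn is `C/[C:6](N)=[C:8](\C)C[C:3](N)=[O:7]>>C[C:6]1(N)[O:7][C:3]2(N)C[C:8]21C`.

Now compare the two sides atom by atom. C3-C8 forms, and C6-O7 forms. C6-C8 drops to a single bond, and C3-O7 drops to a single bond. In the drawn product, C3, the methylene carbon and C8 make a three-membered ring. C6, O7, C3 and C8 make a four-membered ring, and the two rings share the edge between C3 and C8.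

What can be argued from these structures alone? Here is what the forecaster reasoned. The forecaster reasoned that the step would give up the amide and the amino-substituted alkene for a fused pair of small rings. It concluded that the step should be strongly uphill and that the transition state would lie late, near the product. The forecaster argued that the amino group on C6 would push electron density onto C8. It expected C8 to attack the carbonyl carbon C3, and that attack should build an iminium-like centre at C6 and an alkoxide-like oxygen at O7. Those two centres were expected to collapse into C6-O7 in a later motion within one pass over a single transition state. So C3-C8 should form sooner than C6-O7, and the path should run in two stages. The forecaster judged that the barrier would have to pay for the lost conjugation of amide and enamine and for the awkward approach forced by a one-carbon tether.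

Now let us walk along the path as the calculation has it. What follows is electronic energy at B3LYP-D3(BJ)/def2-SVP in the gas phase wherever nothing else is named, with each barrier counted from the minimum at the reactant end of the path. Bond orders are Wiberg bond orders in the IAO basis.

Our eyes belong on the atoms that must become bonded: C3 with C8, and O7 with C6. Take a point on the climb, and look at the separation of each pair: 24% into the stretch of the path in which the bonds change, the electronic energy at B3LYP-D3(BJ)/def2-SVP in the gas phase stands at 51.7 kcal/mol above the minimum at the reactant end of the path; C3-C8 is 1.90 Å long (bond order 0.26), C6-O7 is 2.46 Å long (0.05).

Next, move up to the summit. Where does the transition state lie? The transition state comes at 52% of the stretch of the path in which the bonds change. Look at the same two pairs of atoms there: 52% into the stretch of the path in which the bonds change, the electronic energy at B3LYP-D3(BJ)/def2-SVP in the gas phase stands at 67.7 kcal/mol above the minimum at the reactant end of the path; C3-C8 is 1.62 Å long (bond order 0.70), C6-O7 is 2.22 Å long (0.23). The point at 52% of that stretch is not the path's end: its energy stands 21.5 kcal/mol above the minimum at the product end of the path. The step as a whole has a 46.2 kcal/mol reaction energy in electronic energy between the minima at the two ends of the path at B3LYP-D3(BJ)/def2-SVP in the gas phase.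

And the summit itself? The height of that summit comes out as a barrier of 67.7 kcal/mol in electronic energy above the minimum at the reactant end of the path at B3LYP-D3(BJ)/def2-SVP in the gas phase. Beside it stands a barrier of 65.7 kcal/mol in electronic energy above the minimum at the reactant end of the path at ωB97M-V/def2-TZVP//B3LYP-D3(BJ)/def2-SVP in the gas phase. Regarding the height of the climb, the blind forecast of 50.0 kcal/mol for the barrier in electronic energy above the minimum at the reactant end of the path at B3LYP-D3(BJ)/def2-SVP in the gas phase was 17.7 kcal/mol too low. The blind forecast that the transition state would be late does not hold: judged by how far the bond changes have come, the transition state is central.

Do the two new bonds change together or one after the other? Take each one in turn. C3-C8 reaches half of its change at 38% of the stretch of the path in which the bonds change, and C6-O7 reaches half of its change at 66% of that stretch. The blind forecast that C3-C8 would change before C6-O7 along the path holds: along the path C6-O7 lags behind C3-C8. As for the form of the path, the forecast that the path would run in two stages does not hold: the path has a single stage.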